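`[RhH:5]<-1(<-[CH:4](CC2C(=O)C[C@H](C=2C)COC(C[C@H]2[C@H](C2(C)C)/C=C/Br)=O)=[CH2:2]1)(<-[C-]#[O+])(<-[P:1](C(C)C)(C(C)C)C(C)C)<-[C-]#[O+]`

Start with the organic partner: a chain that ends in the alkene C4-C2, held side-on by Rh5. From C4 a methylene runs to a cyclopentenone ring, and an ester arm leads on to a cyclopropane ring bearing a bromovinyl group. Here is the step: `[RhH:5]<-1(<-[CH:4](CC2C(=O)C[C@H](C=2C)COC(C[C@H]2[C@H](C2(C)C)/C=C/Br)=O)=[CH2:2]1)(<-[C-]#[O+])(<-[P:1](C(C)C)(C(C)C)C(C)C)<-[C-]#[O+]>>[Rh:5]([C@@H:4](CC1=C(C)[C@@H](CC1=O)COC(C[C@H]1[C@@H](/C=C/Br)C1(C)C)=O)[CH3:2])(<-[C-]#[O+])(<-[P:1](C(C)C)(C(C)C)C(C)C)<-[C-]#[O+]`

As drawn, the step is an insertion of an alkene into a rhodium-hydrogen bond that gives the branched alkyl. What else sits on the metal? You find H5 bonded to it. In the starting complex Rh5 holds triisopropylphosphine and two carbon monoxide ligands. The source of both energies and geometries is OrbMol v2, which is a neural network potential. In the drawing C2-H5 forms while Rh5-H5 and Rh5-C2 break. At the start the alkene lies across the line from Rh5 to H5, so its turn is part of the climb. This is one step of the cycle, from a complex taken as already formed.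

The forecaster, given the kind of step, the drawing and a short note on the start and no number, took Rh5 for a saturated hydride whose alkene had to turn before H5 could reach C2. That turn looked cheap, since the carbonyl ligands shared the metal's back-donation and left the alkene loosely held. The migration itself seemed easy, as hydrogen moves with a spherical orbital and demands little reorganisation, and the forecaster placed the saddle early to middling, with Rh5-H5 stretched only slightly and H5 still quite far from C2. Putting the metal on substituted C4 beside the phosphine was judged to add some crowding, which pushed the barrier up a little against the linear route and weakened the final metal-carbon bond, while the remote ring and ester were given little electronic say. The product was pictured as an unsaturated alkyl, perhaps helped by a weak agostic contact. Trading the pi bond and the Rh5-H5 bond for carbon-hydrogen and metal-carbon bonds seemed favourable, yet the lost saturation and the strain of a secondary alkyl limited the gain, and mild exothermicity was the call.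

Now for the calculation. What happens to the bond that must give way? Rh5-H5 is 1.55 Å at the outset and 1.61 Å at the top, and the forecast of 1.63 Å for Rh5-H5 at the transition state ended up 0.02 Å too long. And the bond being made? C2-H5 is 1.65 Å at the top and 1.09 Å at the finish; the guess for C2-H5 at the saddle, 1.70 Å, came out 0.05 Å too long. How is the carbon pair held meanwhile? At the top Rh5-C2 comes to 2.23 Å, and Rh5-C4 is 2.11 Å at the top. C4-C2 is 1.43 Å at the top, against 1.39 Å at the outset and 1.53 Å at the finish. What shape does the moving hydrogen trace? The angle C4-Rh5-H5 is 76° at the top, and the angle Rh5-H5-C2 measures 86° at the top. How does the phosphine fare? Rh5-P1 is 2.43 Å at the outset and 2.39 Å at the top.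

OrbMol v2 approximates ωB97M-V/def2-TZVPD; a small network taught at that level on similar steps corrected the electronic energies. Now, how tall is the climb? Values are gas-phase electronic energy, measured from the starting minimum. You pay a climb of 14.7 kcal/mol to the saddle point. The path was followed from one starting conformer. The forecast of 12.0 kcal/mol for the barrier lay 2.7 kcal/mol too low. The alkyl faces a return barrier of 22.0 kcal/mol. Counted from the start, the final form is 7.3 kcal/mol lower, and the guess for end minus start, -6.0 kcal/mol, came out 1.3 kcal/mol too high.

Keep two notes beside these figures. The electronic energies include no zero-point energy, and a hydrogen moves in this step. Forms with the ligands rearranged were not computed.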